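Let us start with what the forecaster could see, and what not. It had the drawn structures, the list of bonds that change, the method and the question. It had no energy, no length and no bond order from the calculation.

We put the reactant on the board, `O=[CH:8][C@H:2](O)[C:3](=[O:1])[NH2:6]`, and beside it the two products, `O[CH:2]=[C:3]=[O:1]` and `O=[CH:8][NH2:6]`. C2 is the middle carbon. It carries a hydroxyl group, the aldehyde carbon C8 and the amide carbon C3. C3 in turn carries O1 and the amino nitrogen N6. To reach the products, N6-C8 forms, C2-C8 breaks and C3-N6 breaks. The amino group moves from one carbonyl carbon to the other, and the aldehyde carbon leaves the chain with it. The four atoms N6, C3, C2 and C8 close a ring of four at the transition state.

Now the reasoning from the structures alone. The forecaster reasoned that a rearrangement through four centres should be costly, since the orbitals could not line up as they would in a ring of six. It thought that the nitrogen would be a poor nucleophile, because its lone pair was assumed to be shared with O1, and that this pair would have to come free of the carbonyl group before it could bond to C8. The forecaster judged that C8 should accept the nitrogen readily and that the hydroxyl group on C2 should help the growing ketene, but it expected neither effect to make the step easy. It also reasoned that the hydrogen on C2 would stay where it is, so that a proton relay could give no relief. The forecaster argued that the products should lie above the reactant in energy, so that the transition state would come late. In the forecaster's view C2-C8 would by then be largely broken, while N6-C8 was expected to be advanced yet still stretched beyond an ordinary single bond.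

We turn to the computed geometry, bond by bond. The new bond comes up on the board as our starting question: how close has the nitrogen come to the aldehyde carbon? The optimised saddle point has N6-C8 at 1.60 Å at the transition state, on the way to N6-C8 at 1.35 Å at the product end of the path. On that distance, the blind forecast of 1.75 Å for N6-C8 at the transition state was 0.15 Å too long, which counts as a hit.

Next the backbone bond. We begin from C2-C8 at 1.52 Å at the reactant end of the path, and the saddle point shows C2-C8 at 2.12 Å at the transition state. The forecast of 2.05 Å for C2-C8 was 0.07 Å too short, which counts as a hit.

The third side of the ring is the old amide bond, for which the calculation has C3-N6 at 1.35 Å at the reactant end of the path and then C3-N6 at 1.57 Å at the transition state.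

Lengths tell us where the atoms are; for how far the bonding has changed we need another measure. A word on the convention: the bond orders are of Wiberg's kind, in the IAO basis and the charges are IAO charges. In that measure, N6-C8 has covered 56% of the way to its product bond order at the transition state, and C2-C8 has covered 58% of the way to its product bond order. For the amide bond, C3-N6 has covered 41% of the way to its product bond order. We can also write down that on average the three forming and breaking bonds stand at 51% of their change in bond order, with a synchronicity of 0.89 at the transition state. As for the course of the path, the path has a single stage, and along the path N6-C8 and C2-C8 change together. Where on the path does this saddle point stand, then? Here the blind forecast that the transition state would be late does not hold: the transition state is central.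

What remains is the height. Before we write any energy on the board: what follows is electronic energy at B3LYP-D3(BJ)/def2-SVP in the gas phase wherever nothing else is named, with each barrier counted from the minimum at the reactant end of the path. The two ends of the path are separated by a 28.8 kcal/mol reaction energy in electronic energy between the minima at the two ends of the path at B3LYP-D3(BJ)/def2-SVP in the gas phase. For the climb to the four-membered saddle point we obtain a barrier in electronic energy above the minimum at the reactant end of the path at B3LYP-D3(BJ)/def2-SVP in the gas phase that comes to 59.9 kcal/mol. Against that figure, the blind forecast of 58.0 kcal/mol for the barrier in electronic energy above the minimum at the reactant end of the path at B3LYP-D3(BJ)/def2-SVP in the gas phase was 1.9 kcal/mol too low, which counts as a hit.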